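Across the step `Fc1cc(F)cc(C[C:7]#[CH:9])c1.C[B:8](Cl)[Cl:3]>>C[B:8](Cl)/[CH:9]=[C:7](/Cc1cc(F)cc(F)c1)[Cl:3]`, which of the bonds being made and broken moves first? The step drawn here, read from left to right, is a haloboration of an alkyne, boron and the halogen adding to one side over four centres. Partner A is `[CH:9]#[C:7]Cc1cc(F)cc(F)c1`, which bears C7 and C9, and partner B is `C[B:8](Cl)[Cl:3]`, which bears Cl3 and B8.

In partner A, C9 is the terminal alkyne carbon and carries hydrogen, and C7 carries the methylene group that links it to the ring with its two fluorines. In partner B, B8 carries a methyl group and two chlorines, and Cl3 is the one that travels. As drawn, two bonds form, C9-B8 and C7-Cl3, and one breaks, B8-Cl3, while C9-C7 is triple on the left and double on the right. So Cl3 leaves B8 for C7, and B8 joins C9. Is there an intermediate between these two ends, or does a single saddle point carry the whole change? The path has a single stage.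

How far has each bond come at that saddle point? The optimised structure has lengths of 1.68 Å for C9-B8 and 2.48 Å for C7-Cl3 and 1.98 Å for B8-Cl3 at the transition state. The path ends with a C9-B8 distance of 1.55 Å at the product end of the path and a C7-Cl3 distance of 1.75 Å. Distances alone leave the progress of each bond open, and a second measure is needed: the charges are IAO charges and the bond orders are of Wiberg's kind, in the IAO basis, at B3LYP-D3(BJ)/def2-SVP. On this measure, C9-B8 has made 66% of its change in bond order at the transition state, while C7-Cl3 has made 22% of its change in bond order. For the bond that breaks, B8-Cl3 has made 37% of its change in bond order. The sequence can now be stated: along the path C9-B8 changes before C7-Cl3, and along the path C9-B8 changes before B8-Cl3. Along the path B8-Cl3 and C7-Cl3 change together. As for its place on the path, the saddle point is central.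

Which partner gives electrons on the way to the saddle point? Partner A has given up 0.35 e of charge at the transition state, and partner B has taken up 0.35 e of charge at the transition state. The atom to read next is the one that receives Cl3: C7 has a charge of -0.02 e on C7 at the reactant end of the path and a charge of 0.21 e on C7 at the transition state.

Now the energies. The setting, unless another is named: free energy (low modes after Grimme, 1 atm), ωB97M-V/def2-TZVP//B3LYP-D3(BJ)/def2-SVP, the gas phase, with a barrier measured from the complex of the two partners. How high is the step? The calculation gives a barrier that comes to 21.7 kcal/mol above the complex of the two partners, in free energy (low modes after Grimme, 1 atm) at ωB97M-V/def2-TZVP//B3LYP-D3(BJ)/def2-SVP in the gas phase.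

What does it cost to bend each partner into shape? The electronic distortion energy of partner B at B3LYP-D3(BJ)/def2-SVP in the gas phase, 29.1 kcal/mol, is larger than that of partner A, 17.6 kcal/mol. The 17.6 kcal/mol of electronic energy to distort partner A, the 29.1 kcal/mol of electronic energy to distort partner B and the electronic interaction energy of -37.1 kcal/mol between them add up to the barrier of 9.6 kcal/mol in electronic energy above the separated molecules at B3LYP-D3(BJ)/def2-SVP in the gas phase.

Where does the step end? It closes with a reaction energy that comes to -9.0 kcal/mol between the minima at the two ends of the path, in free energy (low modes after Grimme, 1 atm) at ωB97M-V/def2-TZVP//B3LYP-D3(BJ)/def2-SVP in the gas phase.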